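Put yourself in the seat of someone who sees only the two drawn molecules. The forecaster thought at once of a three-atom unit adding across a double bond. It reasoned that both new bonds would be made in a single event, with no intermediate on the way.

Let us name the players before we go on: partner A is `N#C[C:4]#[N+:9][O-:3]`, which bears O3, C4 and N9, and partner B is `C/[CH:8]=[CH:7]\C#N`, which bears C7 and C8. Read the structures with me. In partner A a cyano group sits on C4, then come N9 with a formal positive charge and O3 with a formal negative one. In partner B the methyl group sits on C8 and the cyano group on C7, on the same side of the double bond. The product `C[C@@H:8]1[C:4](C#N)=[N:9][O:3][C@@H:7]1C#N` is a ring of five atoms as drawn. C4-C8 forms and O3-C7 forms.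

What did the forecaster make of the substituents? The forecaster reasoned that the cyano group on C4 would pull electron density out of the three-atom unit and leave C4 hungry for electrons. It reasoned, mistakenly, that the cyano group on C7 would leave C8 as the alkene end readier to give electrons, when in fact that group makes C8 the electron-poor end. From this pairing it expected C4-C8 to be the shorter of the two contacts at the saddle point, and it expected O3-C7 to stay longer. The imbalance should be visible, it thought, yet it should stop short of a process in two steps.

And the height of the climb? The forecaster argued that a reactive three-atom unit and an alkene carrying its own cyano group would suit each other well in their frontier orbitals. Against that it expected some cost from the methyl and cyano groups lying on the same side. It also reasoned that counting from a bound complex would add to the apparent climb. With long forming bonds and a ring closure that should release energy, the forecaster pictured a saddle point lying toward the reactants.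

Now to the optimised saddle point, where the reacting atoms form a ring of five atoms. How close have the two carbon atoms come? There the structure has a C4-C8 distance of 2.15 Å at the transition state. The forecast of 2.20 Å for C4-C8 came out 0.05 Å too long, which counts as a hit. For scale, the finished ring shows a C4-C8 distance of 1.52 Å at the product end of the path. Next the oxygen end, where you find an O3-C7 distance of 2.40 Å at the transition state. On this contact, the forecast of 2.42 Å for O3-C7 came out 0.02 Å too long, which counts as a hit.

Lengths are one way of looking; electron sharing is another. A word on definitions: charges are IAO charges and bond orders are Wiberg bond orders in the IAO basis, at B3LYP-D3(BJ)/def2-SVP. In the calculation C4-C8 has made 33% of its change in bond order at the transition state, and O3-C7 has made 21% of its change in bond order. On average the two forming bonds stand at 27% of their change in bond order. Where does that place the saddle point on the path? The blind forecast that the transition state would be early holds: the saddle point is early.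

Which way does charge move between the two molecules? By the computed charges, partner B has given up 0.06 e of charge at the transition state. The orbital energies can be set beside this: the gap from the HOMO of partner A to the LUMO of partner B at B3LYP-D3(BJ)/def2-SVP, 7.0 eV, is larger than the gap from the HOMO of partner B to the LUMO of partner A at B3LYP-D3(BJ)/def2-SVP, 5.3 eV.

Only the energy remains, and you need the convention for it: energies are given in electronic energy at B3LYP-D3(BJ)/def2-TZVP//B3LYP-D3(BJ)/def2-SVP in the gas phase, unless something else is named, and a barrier is counted from the complex of the two partners. What does it take to bend each molecule into its shape at the saddle point? In the computed breakdown, the 19.9 kcal/mol of electronic energy to distort partner A, the 5.7 kcal/mol of electronic energy to distort partner B and the electronic interaction energy of -13.8 kcal/mol between them add up to the barrier of 11.8 kcal/mol in electronic energy above the separated molecules at B3LYP-D3(BJ)/def2-SVP in the gas phase. Counted from the complex, the calculation yields a barrier in electronic energy above the complex of the two partners at B3LYP-D3(BJ)/def2-TZVP//B3LYP-D3(BJ)/def2-SVP in the gas phase that comes to 18.7 kcal/mol. The blind forecast of 11.5 kcal/mol for the barrier in electronic energy above the complex of the two partners at B3LYP-D3(BJ)/def2-TZVP//B3LYP-D3(BJ)/def2-SVP in the gas phase came out 7.2 kcal/mol too low.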